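What has to happen to the bonds in `O=[C:1]=[CH:8]Cl.C1COC(C[CH:6]=[O:5])O1>>O=[C:1]1[C@@H:8](Cl)[C@H:6](CC2OCCO2)[O:5]1`, and how high is the barrier of this step?

The step drawn here, read from left to right, is a [2+2] cycloaddition of a ketene with a carbonyl compound to a beta-lactone.

Two bonds have to be made: C8-C6 and C1-O5. Two bonds stay in place with a change of order: C8-C1 drops to a single bond, and C6-O5 drops to a single bond. No bond breaks outright.

Look at the ketene, `O=[C:1]=[CH:8]Cl`, to see what surrounds these atoms. Its carbon C1 has two double bonds, one to C8 and one to an oxygen that carries no label. That oxygen stays on C1 throughout, and its bond to C1 is not among those that change. C8 bears one hydrogen and one chlorine, and both stay on it.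

The second molecule, `[O:5]=[CH:6]CC1OCCO1`, is an aldehyde. C6 is its carbonyl carbon and O5 its carbonyl oxygen. Besides O5, C6 bears one hydrogen and a methylene group. That methylene carbon is bonded to a dioxolane ring, a five-membered ring of three carbons and two oxygens, and the point of attachment is the ring carbon that stands between the two oxygens. None of the bonds in this ring changes in the step.

Each new bond joins an atom of the ketene to an atom of the aldehyde: C8 pairs with C6, and C1 pairs with O5.

What is new in `O=[C:1]1[O:5][C@@H:6](CC2OCCO2)[C@@H:8]1Cl` is a four-membered ring of C1, C8, C6 and O5. In it, C1 bears the unlabelled oxygen as a carbonyl group, C8 bears the chlorine and a hydrogen, and C6 bears a hydrogen and the methylene group with its dioxolane ring. C8 and C6 are drawn as stereocentres.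

In this class two molecules meet at the saddle point; level, geometries and harmonic frequencies: B3LYP-D3(BJ)/def2-SVP; ideal gases, 298.15 K, 1 atm each; barriers count from the separated molecules.

Added here are the changes in zero-point energy and thermal enthalpy and the entropy term, which is minus the temperature times the change in entropy.

The barrier goes from 9.9 kcal/mol in electronic energy to 24.3 kcal/mol in free energy: by +14.4 kcal/mol.

The entropy term alone comes to +13.4 kcal/mol: at the saddle point two molecules move as one unit, and free motion has turned into vibration.

380 reactions counted for the class: a median correction of +14.2 kcal/mol, four in five between +13.6 kcal/mol and +15.1 kcal/mol; here it lies inside that range.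

For a further reaction of the class: its electronic barrier plus 14.2 kcal/mol, margin 0.9 kcal/mol: enough in at least four of five counted reactions.

9.9 kcal/mol plus 14.2 kcal/mol makes 24.1 kcal/mol; computed: 24.3 kcal/mol; the gap, 0.2 kcal/mol, lies inside the margin.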